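`CC[C:5]#[N+:7][CH2-:6].NC(=O)[CH:2]=[CH2:1]`

Start with what hangs on the reacting atoms. C5 carries an ethyl group, C2 carries a primary amide group, and C1 and C6 carry hydrogens alone. The reaction as drawn is `CC[C:5]#[N+:7][CH2-:6].NC(=O)[CH:2]=[CH2:1]>>CC[C:5]1=[N:7][CH2:6][C@H:2](C(N)=O)[CH2:1]1`.

As drawn, from left to right, this step is a 1,3-dipolar cycloaddition of a nitrile ylide to an alkene.

Read the nitrile ylide `[CH2-:6][N+:7]#[C:5]CC` from its ethyl end. The ethyl group is bonded to C5, C5 is joined to N7 by a triple bond, and N7 is bonded to C6, a methylene end. The formal charges stand on this chain: plus on N7, minus on C6. The chain of three heavy atoms has C5 and C6 as its two ends, and these are the atoms that the alkene has to meet.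

The alkene `[CH2:1]=[CH:2]C(N)=O` has its double bond between C1 and C2. C1 is a bare methylene end. C2 holds one hydrogen and the amide group, whose carbonyl carbon is bonded straight to C2. The nitrogen and the oxygen of the amide group take no part in the bonds that change.

Now the bonds. Two bonds form, C5-C1 and C6-C2, and nothing breaks as drawn. C1-C2 drops to a single bond. So the ethyl-bearing end of the chain pairs with the methylene end of the alkene, and the methylene end of the chain pairs with the amide-bearing carbon. In the transition state of this step the amide carbonyl group is s-cis to the C1-C2 double bond.

The drawn product is `CC[C:5]1=[N:7][CH2:6][C@H:2](C(N)=O)[CH2:1]1`, a five-membered ring made up of C5, N7, C6, C2 and C1. The formal charges are gone. The ring holds a carbon-nitrogen double bond, with the ethyl group still on its carbon, C5. C6 is now a ring methylene between N7 and C2, and C1 is a ring methylene between C2 and C5. C2 keeps its hydrogen and its amide group and is drawn with a defined configuration. The two substituents thus end up on ring atoms with C1 between them.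

Energies are electronic, at B3LYP-D3(BJ)/def2-SVP in the gas phase, counted from the complex of the two partners; how far a bond has come means the share made of its change in Wiberg bond order between the path's two ends. 1.8 kcal/mol up to the saddle point, -66.9 kcal/mol from end to end of the path. The saddle point in numbers: C5-C1 2.35 Å (bond order 0.25) and C6-C2 2.77 Å (bond order 0.14). At the saddle point the two forming bonds have come 17% of their way on the mean; its class, 166 steps computed alike, has a median of 23%, with eight of ten from 17% to 27%: this step lies at the lower edge of that span, within a point of its end. Cut in two at their median reaction energy, -61.9 kcal/mol, these steps part so: the more downhill half has its saddle points at a median of 22%, the other half at 24%: in this class the bonds have come less far at the saddle points of the more downhill steps; this step is of the more downhill half. Three classes computed alike, in the order of their median reaction energies, each with that median and with the median of how far the bonds have come at its saddle points: this step's class, 166 steps: -61.9 kcal/mol, 23%; a [3,3]-sigmatropic rearrangement of an allylic imidate to an amide (the Overman type), 90 steps: -19.1 kcal/mol, 45%; a loss of carbon dioxide from a 1,3,4-oxathiazol-2-one to a nitrile sulfide, 44 steps: +8.6 kcal/mol, 62%. On a next step of this step's class allow for 6 points to either side of the class's median: eight of ten or more of its steps lie within that; less far the more downhill that next step is. For steps of this kind the more reliable ωB97M-V/def2-TZVP puts the reaction energy about 8 kcal/mol lower than B3LYP-D3(BJ)/def2-SVP does, which would make it about -75 kcal/mol for this step. At ωB97M-V/def2-TZVP the median reaction energy for this step's class would be about -70 kcal/mol in place of -61.9 kcal/mol. At ωB97M-V/def2-TZVP the median reaction energy for the loss of carbon dioxide from a 1,3,4-oxathiazol-2-one to a nitrile sulfide would be about +18 kcal/mol in place of +8.6 kcal/mol.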